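A: Look at what sits on the reacting atoms in `C=[C:2]([C:1](N)=[O:5])[C:9](=C)C`. C2 is an alkene carbon carrying a terminal methylene, the amide carbon C1 and the isopropenyl carbon C9. C1 bears the amino group and the carbonyl oxygen O5. C9 has its own methylene and a methyl group.

B: And the product?

A: `C=[C:2]=[C:1](N)[O:5][C:9](=C)C`. The isopropenyl group has moved from carbon to oxygen. C2-C9 breaks and C9-O5 forms. C1-C2 rises to a double bond, so C2 now stands in the middle of two cumulated double bonds. C1-O5 drops to a single bond. At the transition state the reacting atoms C2, C1, O5 and C9 form a ring of four atoms.

B: What would one expect from the drawing alone?

A: The forecaster reasoned that a shift of a carbon group across three atoms should lack a good orbital pathway. It thought that the migrating alkene carbon could bridge two atoms only poorly, and it expected the climb to be costly for that reason. The forecaster argued that the amino group would ease matters somewhat by supporting C1.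

B: And the position of the saddle point?

A: The forecaster judged that giving up a carbonyl and a conjugated diene for an allene and an enol ether should cost energy. It concluded that the transition state would therefore be late. It also assumed that the carbon-carbon bond would have to lengthen before oxygen could reach C9, so its cleavage should come before the new bond. The forecaster pictured all of this as one continuous stage.

B: Then conventions, before any numbers.

A: Throughout, energies are given in electronic energy at B3LYP-D3(BJ)/def2-SVP in the gas phase, unless something else is named, and a barrier is counted from the minimum at the reactant end of the path. Also, bond orders are Wiberg bond orders in the IAO basis.

B: Start on the reactant side. Where do C9 and O5 stand, and how intact is the old bond?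

A: In the calculation, at 25% of the stretch of the path in which the bonds change the electronic energy at B3LYP-D3(BJ)/def2-SVP in the gas phase is 61.9 kcal/mol above the minimum at the reactant end of the path, with C9-O5 at 2.04 Å (bond order 0.12), C2-C9 at 1.82 Å (0.86).

B: Next I want the top. Where is it?

A: On the computed path, the transition state lies at 60% of the stretch of the path in which the bonds change. The climb to it comes out as a barrier of 91.8 kcal/mol in electronic energy above the minimum at the reactant end of the path at B3LYP-D3(BJ)/def2-SVP in the gas phase. On the same geometry the second method yields a barrier of 93.2 kcal/mol in electronic energy above the minimum at the reactant end of the path at ωB97M-V/def2-TZVP//B3LYP-D3(BJ)/def2-SVP in the gas phase.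

B: How does that sit with the estimate?

A: On the height, the blind forecast of 45.0 kcal/mol for the barrier in electronic energy above the minimum at the reactant end of the path at B3LYP-D3(BJ)/def2-SVP in the gas phase lies 46.8 kcal/mol under the calculated value.

B: And the character of the saddle point?

A: The blind forecast that the transition state would be late does not hold: judged by how far the bond changes have come, the transition state is central.

B: Now the two bonds to C9. Where does each pass its midpoint?

A: For the new bond, C9-O5 reaches half of its change at 56% of the stretch of the path in which the bonds change; for the old one, C2-C9 reaches half of its change at 57% of that stretch. As to the sequence, the blind forecast that C2-C9 would change before C9-O5 along the path stays open: the calculation does not settle it.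

B: Is there any resting place between the ends?

A: Regarding the form of the path, the forecast that the path would run in one stage holds: the path runs in one stage.

B: Finish on the product side, with the isopropenyl carbon on oxygen.

A: There, at 98% of the stretch of the path in which the bonds change the electronic energy at B3LYP-D3(BJ)/def2-SVP in the gas phase is 68.0 kcal/mol above the minimum at the reactant end of the path, with C9-O5 at 1.45 Å (bond order 0.91), C2-C9 at 2.37 Å (0.05).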